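Take a look at the ketone as drawn, `COC[C:6](=[O:3])CC(C)C`: its carbonyl carbon C6 carries the oxygen O3, a methoxymethyl group and an isobutyl chain. Now look at the second ketone, `COC[C:6](=[O:3])c1ccco1`. It keeps O3 and the methoxymethyl group, and a 2-furyl ring stands on C6 in place of the chain. Each ketone meets the alcohol `CO`. For the isobutyl member, you can write the step as `[CH3:7][OH:4].COC[C:6](CC(C)C)=[O:3]>>[CH2:7]=[O:4].COC[C@H:6](CC(C)C)[OH:3]`. Read the labels and you see that H7-C6 and H4-O3 form, while H7-C7 and O4-H4 break, giving `C=O` and the secondary alcohol `COC[C@@H:6]([OH:3])CC(C)C`. So what has been changed, and where does it sit? One group has been changed, and it stands directly on C6, an atom that takes up a new bond.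

What would you expect from these structures alone? The forecaster reasoned that the ring would be conjugated with the carbonyl and would stabilise the ketone. The forecaster argued that this stabilisation would be partly forfeited as C6 turned tetrahedral. The electron-rich ring should also work against the arriving hydrogen. The forecaster thought that the isobutyl chain would have no conjugation to lose. The forecaster concluded that the isobutyl member would have the lower barrier and that the conjugation penalty would give the size of the gap.

The level is ωB97M-V/def2-TZVP//B3LYP-D3(BJ)/def2-SVP in the gas phase and the energies are given in electronic energy, unless something else is named; a barrier is counted from the separated molecules. On the ordering of the two members, the blind forecast that the isobutyl member would have the lower barrier holds: the barrier in electronic energy above the separated molecules at ωB97M-V/def2-TZVP//B3LYP-D3(BJ)/def2-SVP in the gas phase for the isobutyl member, 31.3 kcal/mol, is lower than that for the 2-furyl member, 32.9 kcal/mol. The blind forecast of 3.0 kcal/mol for the gap by which the isobutyl member would lie below the other, both barriers taken in electronic energy above the separated molecules at ωB97M-V/def2-TZVP//B3LYP-D3(BJ)/def2-SVP in the gas phase, came out 1.4 kcal/mol too large, which counts as a hit. In the calculation, the barrier in electronic energy above the separated molecules at ωB97M-V/def2-TZVP//B3LYP-D3(BJ)/def2-SVP in the gas phase of the 2-furyl member lies 1.6 kcal/mol above that of the isobutyl member.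

Now, what do the two transition states look like? By bond order is meant the Wiberg bond order in the IAO basis, at B3LYP-D3(BJ)/def2-SVP. The group sits on C6. The next bonds to ask about are H7-C6 and H7-C7. H7-C7 and H7-C6 are about equally far along at the transition state of the isobutyl member, and at the transition state of the 2-furyl member, H7-C7 and H7-C6 are about equally far along. Then you turn to the hydrogen moving between the two oxygens. What of H4-O3 and O4-H4? H4-O3 and O4-H4 are about equally far along at the transition state of the isobutyl member, and H4-O3 and O4-H4 are about equally far along at the transition state of the 2-furyl member. Set the two members side by side, and the two members are about the same in the H7-C6 distance, the H4-O3 distance, the H7-C7 distance, the O4-H4 distance, the mean share of their change in bond order that the four forming and breaking bonds have made and the synchronicity, all at the transition state. Where on the path does each saddle point sit? The transition state is central in both members.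

And where does the step end? The reaction energy in electronic energy between the separate, relaxed molecules of the two sides at ωB97M-V/def2-TZVP//B3LYP-D3(BJ)/def2-SVP in the gas phase for the isobutyl member, 6.5 kcal/mol, and that for the 2-furyl member, 6.9 kcal/mol, are about the same. Here is one last pair of barriers for you: the barrier in electronic energy above the separated molecules at B3LYP-D3(BJ)/def2-SVP in the gas phase for the 2-furyl member, 24.6 kcal/mol, is higher than that for the isobutyl member, 22.3 kcal/mol.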